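In `C[C:8]([CH:1]=[CH2:9])=[CH2:4].COC(=O)[C:6](F)=[CH2:7]>>COC(=O)[C@@:6]1(F)[CH2:9][CH:1]=[C:8](C)[CH2:4][CH2:7]1`, a methyl group sits on C8, next to the methylene end C4, and C1 is a methine carbon between C8 and the other methylene end C9. On the other partner, C6 bears fluorine and the ester group, while its neighbour C7 is a plain methylene. The step drawn here, read from left to right, is a Diels-Alder reaction. The new bonds are C9-C6 and C4-C7, and a ring of six carbons closes in the drawn product. C1-C8 rises to a double bond, C9-C1 drops to a single bond, C8-C4 drops to a single bond, and C6-C7 drops to a single bond. The path treated here is the exo one.

From the structures alone, the forecaster reasoned that the methyl group on C8 would make C4 more electron-rich and the diene nucleophilic. It reasoned that the dienophile would be electron-poor, mainly through the ester group. The forecaster thought that fluorine on C6 would add inductive withdrawal and push some density back into the double bond. The forecaster judged that the barrier of this pair should lie close to that of the same diene with an acrylate. The forecaster expected a strongly exothermic reaction, since two pi bonds would become two sigma bonds in a new ring. The forecaster thought that fluorine and the ester on the new quaternary carbon would cost a little, and that the methyl group would slightly stabilize the product alkene.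

The setting, unless another is named: electronic energy, ωB97M-V/def2-TZVP//B3LYP-D3(BJ)/def2-SVP, the gas phase, with a barrier measured from the separated molecules. The calculation finds a 19.5 kcal/mol barrier in electronic energy above the separated molecules at ωB97M-V/def2-TZVP//B3LYP-D3(BJ)/def2-SVP in the gas phase. Concerning the height of this saddle point, the blind forecast of 18.0 kcal/mol for the barrier in electronic energy above the separated molecules at ωB97M-V/def2-TZVP//B3LYP-D3(BJ)/def2-SVP in the gas phase lies 1.5 kcal/mol under the calculated value and counts as a hit.

The first correction to that number leads to a 20.7 kcal/mol barrier in electronic energy with zero-point energy above the separated molecules at ωB97M-V/def2-TZVP//B3LYP-D3(BJ)/def2-SVP in the gas phase. Thermal terms then bring a 20.2 kcal/mol barrier in enthalpy above the separated molecules at ωB97M-V/def2-TZVP//B3LYP-D3(BJ)/def2-SVP in the gas phase. The free energy of activation is the gap in free energy between the saddle point and its starting point, the quantity that governs a rate. Next comes a 33.2 kcal/mol barrier in free energy (harmonic, 1 atm) above the separated molecules at ωB97M-V/def2-TZVP//B3LYP-D3(BJ)/def2-SVP in the gas phase. The treatment of the low modes brings a 34.1 kcal/mol barrier in free energy (low modes after Grimme, 1 atm) above the separated molecules at ωB97M-V/def2-TZVP//B3LYP-D3(BJ)/def2-SVP in the gas phase. A change of standard state yields a 31.4 kcal/mol barrier in free energy (harmonic, 1 M) above the separated molecules at ωB97M-V/def2-TZVP//B3LYP-D3(BJ)/def2-SVP in the gas phase, beside a 32.2 kcal/mol barrier in free energy (low modes after Grimme, 1 M) above the separated molecules at ωB97M-V/def2-TZVP//B3LYP-D3(BJ)/def2-SVP in the gas phase.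

From where is the barrier counted? Two partners offer the separated molecules and the complex that they form as starting points. Taken from the complex, the climb comes out as a 21.0 kcal/mol barrier in electronic energy above the complex of the two partners at ωB97M-V/def2-TZVP//B3LYP-D3(BJ)/def2-SVP in the gas phase. The same minimum serves as the zero for a 23.4 kcal/mol barrier in free energy (low modes after Grimme, 1 atm) above the complex of the two partners at ωB97M-V/def2-TZVP//B3LYP-D3(BJ)/def2-SVP in the gas phase. How far apart do the two zeros lie? Counted from the complex of the two partners the barrier in electronic energy at B3LYP-D3(BJ)/def2-SVP in the gas phase is 3.2 kcal/mol higher than counted from the separated molecules. The depth of the complex is no sharp number here: in a double-zeta basis close partners borrow each other's basis functions, and that lowers both the complex and the transition state by a few kcal/mol against the separated molecules.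

The path ends with a reaction energy of -40.1 kcal/mol in electronic energy between the minima at the two ends of the path at B3LYP-D3(BJ)/def2-SVP in the gas phase. The step has a reaction energy of -43.6 kcal/mol in electronic energy between the minima at the two ends of the path at ωB97M-V/def2-TZVP//B3LYP-D3(BJ)/def2-SVP in the gas phase. It also shows a reaction energy of -49.8 kcal/mol in electronic energy between the separate, relaxed molecules of the two sides at ωB97M-V/def2-TZVP//B3LYP-D3(BJ)/def2-SVP in the gas phase. The blind forecast of -38.0 kcal/mol for the reaction energy in electronic energy between the separate, relaxed molecules of the two sides at ωB97M-V/def2-TZVP//B3LYP-D3(BJ)/def2-SVP in the gas phase lies 11.8 kcal/mol over the calculated value.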